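`[CH:2]#[N+:6][CH2-:1].CS[CH:5]=[CH2:3]`

Look at the reacting atoms first. In the alkene, methyl vinyl sulfide, C5 bears a methylthio group through sulfur and one hydrogen, and C3 next to it is a plain methylene end. In the ylide, C1 is a methylene carbon with the formal negative charge, N6 next to it has the formal positive charge, and C2 bears one hydrogen and a triple bond to the nitrogen. The step as drawn is `[CH:2]#[N+:6][CH2-:1].CS[CH:5]=[CH2:3]>>CS[C@@H:5]1[CH2:1][N:6]=[CH:2][CH2:3]1`. The step drawn here, read from left to right, is a 1,3-dipolar cycloaddition of a nitrile ylide to an alkene. The product side holds one neutral molecule, a five-membered ring of C5, C1, N6, C2 and C3. C2-C3 forms and C1-C5 forms. C3-C5 drops to a single bond. The carbon-nitrogen triple bond is gone, and a carbon-nitrogen double bond stands in the ring. The formal charges are gone too. In the ring, C5 carries four different groups and is drawn as one mirror form. By reaction energy is meant the difference between the separate, relaxed molecules of the two sides; the energies are electronic, in the gas phase; one set of geometries, optimised at B3LYP-D3(BJ)/def2-SVP, serves both levels. At M06-2X/def2-TZVP this step's reaction energy is -71.3 kcal/mol; at ωB97M-V/def2-TZVP it is -74.7 kcal/mol; the shift is -3.4 kcal/mol. Within the class, over 262 counted steps, the shift has its median at -3.8 kcal/mol; -4.3 kcal/mol to -3.4 kcal/mol holds eight of ten; this step, one of those counted, lies at the upper end of that span. Given a further step of the class, take 3.8 kcal/mol off the value at M06-2X/def2-TZVP, and the result estimates that step's reaction energy at ωB97M-V/def2-TZVP, usually to within 0.5 kcal/mol, as far as that span reaches from the median; that margin is on the change of level alone. This step by the rule: -71.3 kcal/mol less 3.8 kcal/mol comes to -75.1 kcal/mol; the value computed at ωB97M-V/def2-TZVP is -74.7 kcal/mol; the difference, 0.4 kcal/mol, is inside the margin.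

How often such an estimate holds was counted on some computed cases of the class; for further cases it may hold less often.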